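`C/[N:7]=[N+:3](\C)[N-:9]C(=O)C(F)(F)F.CS[C:6]#[CH:8]`

N7-C6 and N9-C8 are the two bonds that have to be made in `C/[N:7]=[N+:3](\C)[N-:9]C(=O)C(F)(F)F.CS[C:6]#[CH:8]>>CS[C:6]1=[CH:8][N:9](C(=O)C(F)(F)F)[N:3](C)[N:7]1C`, and no bond has to be broken. On the left N7-N3 is a double bond, and it drops to a single bond. On the left C6-C8 is a triple bond, and it drops to a double bond. N3-N9 is drawn as a single bond on both sides of the arrow.

What are the two partners as drawn? `C/[N:7]=[N+:3](\C)[N-:9]C(=O)C(F)(F)F` is an open chain of three nitrogens. N7 carries a methyl group and is double-bonded to N3, which carries the second methyl group and the formal positive charge. N9, at the other end of the chain, carries the formal negative charge and the trifluoroacetyl group. `[CH:8]#[C:6]SC` is a terminal alkyne: C6 carries the methylthio group through its sulfur, and C8 carries the one hydrogen.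

Which end meets which? Both ends of the chain find a carbon: N7 goes to C6, the carbon with the sulfur, and N9 goes to C8, the carbon with the hydrogen. The middle nitrogen N3 takes no new partner.

What comes out? `CS[C:6]1=[CH:8][N:9](C(=O)C(F)(F)F)[N:3](C)[N:7]1C` is a ring of five atoms, with C6, C8, N9, N3 and N7 in that sequence around it and the one double bond between C6 and C8. The three nitrogens stand in a row inside the ring, each with three single bonds. The formal charges of the chain have no counterpart on the right: N3 and N9 are neutral as drawn. Every substituent stays on its atom: the methyl groups on N7 and N3, the trifluoroacetyl group on N9, the methylthio group on C6, the hydrogen on C8.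

How many steps lead there? The calculation treats the change as one step through one saddle point. At that saddle point the reacting atoms N7, N3, N9, C8 and C6 form a ring of five atoms.

Energies are electronic, at B3LYP-D3(BJ)/def2-SVP; the barrier is counted from the complex of the two partners; each number in a solvent rests on single points at the gas-phase geometries and is set against the gas phase; 0.5 kcal/mol or less counts as about the same. For this step the calculation finds a barrier of 16.0 kcal/mol in the gas phase.

In the conductor-like model acetonitrile raises the barrier by 2.5 kcal/mol and toluene raises it by 1.3 kcal/mol. In SMD acetonitrile raises the barrier by 2.4 kcal/mol and toluene raises it by 0.8 kcal/mol. For each solvent the two continuum models, the conductor-like one and SMD, give barriers within 0.5 kcal/mol of each other.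

Charges are IAO charges. The labelled atoms are N7, N3 and N9 of the nitrogen chain and C6 and C8 of the alkyne, and at them N7-C6 and N9-C8 form, N7-N3 drops to a single bond and C6-C8 drops to a double bond. Signs aside, the labelled atoms bear 0.32 e less charge at the transition state than at the reactant end of the path. In every 100 steps computed alike whose labelled atoms bear over 0.10 e less charge, signs aside, at the transition state, acetonitrile in the conductor-like model lowers the barrier in 31, raises it in 34 and leaves it about the same in 35: this step belongs to the 34 with the higher barrier; in SMD acetonitrile raises this step's barrier.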